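Let us start with what you can read off the drawing of the open chain, `C[C:7](/[N:5]=[C:4](\C)O)=[CH:2]/N`. Four atoms matter, and they lie in a row: C2, C7, N5 and C4. What sits on them? C2 is a carbon with one hydrogen and an amino group. C7 carries a methyl group. N5 has nothing beyond its two neighbours in the chain. C4 carries a methyl group and a hydroxyl group. As drawn, C7-C2 is a double bond, C7-N5 a single bond and C4-N5 a double bond.

Now look at the product, `C[C:7]1=[N:5][C:4](C)(O)[CH:2]1N`. The two ends of the row have been joined, so a ring of four atoms has closed. The bond C4-C2 forms. C7-C2 drops to a single bond, C7-N5 rises to a double bond, and C4-N5 drops to a single bond. Amino group, hydroxyl group and both methyl groups stay on the atoms that bore them.

What would you say with the structures alone in front of you? A forecaster who saw no number tried just that. The forecaster reasoned that closing a small ring from an open conjugated chain should be costly, that conjugation would be given up, and that both ends would have to rotate. It reasoned that the amino and hydroxyl groups are two donors on the very atoms to be joined, so they should give no electronic help. From these costs it expected a closure that takes energy, and it inferred that the transition state would be late, with the ring largely made. The forecaster thought that nothing pointed to an intermediate or a second event, so the path should be a single ascent over one transition state.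

Before we walk the path, two conventions. On the energies, barriers are counted from the minimum at the reactant end of the path; unless something else is named they are given in electronic energy, in the gas phase, at B3LYP-D3(BJ)/def2-SVP. On the bonds, by bond order is meant the Wiberg bond order in the IAO basis.

Which bond do you keep your eye on? C4-C2, the one that closes the ring. Look at it at the top of the path: 50% into the stretch of the path in which the bonds change, the electronic energy at B3LYP-D3(BJ)/def2-SVP in the gas phase stands at 53.0 kcal/mol above the minimum at the reactant end of the path; C4-C2 is 2.15 Å long (bond order 0.46). Where is the transition state? The calculation's answer is that the transition state lies at 50% of the stretch of the path in which the bonds change. On its position: the blind forecast that the transition state would be late does not hold: judged by how far the bond changes have come, the transition state is central.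

How high is the top? The calculation gives a 53.0 kcal/mol barrier in electronic energy above the minimum at the reactant end of the path at B3LYP-D3(BJ)/def2-SVP in the gas phase. With the energy taken again on the same geometries, the calculation gives a 51.7 kcal/mol barrier in electronic energy above the minimum at the reactant end of the path at ωB97M-V/def2-TZVP//B3LYP-D3(BJ)/def2-SVP in the gas phase. On the height: the blind forecast of 42.0 kcal/mol for the barrier in electronic energy above the minimum at the reactant end of the path at B3LYP-D3(BJ)/def2-SVP in the gas phase came out 11.0 kcal/mol too low.

Now move on toward the product end and look again at the distance between the two ring ends and at the energy there: 98% into the stretch of the path in which the bonds change, the electronic energy at B3LYP-D3(BJ)/def2-SVP in the gas phase stands at 31.5 kcal/mol above the minimum at the reactant end of the path; C4-C2 is 1.66 Å long (bond order 0.88).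

One question is left: how many stages does the path have? On the shape of the path: the blind forecast that the path would run in one stage holds: along the path the bonds change in one stage.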